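`C/[N:4]=[C:7](\N)[C:5](C)=[CH2:1]`

Bonds to be made and broken between C1, N4, C5 and C7: that is what you have to find in this step, `C/[N:4]=[C:7](\N)[C:5](C)=[CH2:1]>>C[N:4]1[CH2:1][C:5](C)=[C:7]1N`. By its class are meant the steps of two public data sets, computed anew, that share its pattern of bonds formed, broken and changed in order between the same elements.

What are you looking at on the left? One open-chain molecule, with no ring anywhere in it. Start at C7, which carries an amino group, a double bond to N4 and a single bond to C5. N4 carries a methyl group. C5 carries a methyl group of its own and a double bond to C1, and C1 is a methylene end. You therefore have a chain of four heavy atoms, N4, C7, C5 and C1, with a double bond at each end and a single bond in the middle.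

Which atoms have to meet? The two ends of that chain, N4 and C1. One bond forms, and that is C1-N4. You break no bond outright. Now go along the chain. C7-N4 drops to a single bond. C7-C5 rises to a double bond. C5-C1 drops to a single bond. Does any hydrogen change its atom? None does, and both methyl groups and the amino group stay where they are drawn. Are there formal charges to keep track of? There are none on either side. At the saddle point the reacting atoms form a ring of four atoms.

What is new on the right? A four-membered ring of N4, C1, C5 and C7, with its one double bond between C5 and C7. N4 now carries three single bonds, to its methyl group, C1 and C7.

Gas phase, electronic energies, barriers from the minimum at the reactant end of the path; the geometries come from B3LYP-D3(BJ)/def2-SVP. Between M06-2X/def2-TZVP and ωB97M-V/def2-TZVP this step's barrier moves by -1.6 kcal/mol: from 50.9 kcal/mol to 49.3 kcal/mol. In its class, 261 steps computed alike, the same change comes to -1.6 kcal/mol in the median and to between -2.2 kcal/mol and -1.2 kcal/mol in eight of ten: this step lies inside that span. A next step of this class computed alike: its barrier at M06-2X/def2-TZVP plus the class's median, give or take 0.6 kcal/mol, is what to expect at ωB97M-V/def2-TZVP: it held in eight of ten or more of these steps. For this step too the sum came within the allowance: 49.3 kcal/mol, 0.0 kcal/mol from its barrier at ωB97M-V/def2-TZVP; taken as it is, the barrier at M06-2X/def2-TZVP misses that at ωB97M-V/def2-TZVP by 1.6 kcal/mol; this step is one of the 261 steps counted.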